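`[CoH:4]<-1(<-[C-:1]#[O+])(<-[CH2:3]=[CH:6]1[C@@]1(C)[C@H](C(C)=C)C[C@@H](CC1)C(COC(c1ccncc1)=O)=C)(<-[P:5](C)(c1ccccc1)C)<-[C-]#[O+]`

Our organic partner is a cyclohexane ring with a methyl group and a vinyl group on one ring carbon, an isopropenyl group on the next, and further round the ring an alkene arm that ends in an isonicotinate ester. The vinyl group, C6-C3, sits side-on on the cobalt atom Co4, and Co4 also holds the hydride H4. Here is the step, from a cobalt hydride alkene complex to a cobalt alkyl: `[CoH:4]<-1(<-[C-:1]#[O+])(<-[CH2:3]=[CH:6]1[C@@]1(C)[C@H](C(C)=C)C[C@@H](CC1)C(COC(c1ccncc1)=O)=C)(<-[P:5](C)(c1ccccc1)C)<-[C-]#[O+]>>[Co:4](<-[P:5](C)(C)c1ccccc1)([C@@H:6]([CH3:3])[C@]1([C@H](C(=C)C)C[C@H](C(COC(=O)c2ccncc2)=C)CC1)C)(<-[C-:1]#[O+])<-[C-]#[O+]`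

The change drawn is an insertion of an alkene into a cobalt-hydrogen bond that gives the branched alkyl. In the starting complex Co4 bears dimethylphenylphosphine and two carbon monoxide ligands. Those ligands stay on the metal through the whole drawing, and the ring with its isopropenyl group and ester arm comes through untouched. The moving atoms are H4, C3 and C6, with Co4 as their anchor. In the end drawing C3 has become a methyl group on C6, and C6 sits on Co4 by a single bond, as a new stereocentre. C3-H4 forms while Co4-H4 and Co4-C3 turn into an agostic contact.

The drawing leaves several things open. Does the cobalt keep any hold on the new methyl group? How does the alkene lie against the bond from cobalt to hydrogen as the step begins? Where does the phosphine stand relative to the hydrogen? How far has the hydrogen travelled at the transition state? How tall is the barrier, and does the step go downhill? Which spin state does the metal take, and how many ligand arrangements were tried?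

The neural network potential OrbMol v2 supplied both energies and geometries; OrbMol v2 approximates ωB97M-V/def2-TZVPD, and a small network trained at this level on like steps corrected both geometries and energies. All three points were treated as singlets. One arrangement of the ligands was computed.

Now the shape. The alkene starts turned across the bond from Co4 to H4 and has not fully lined up at the transition state. At the start P5 stands beside H4 on Co4, and at the end it still stands beside H4. Start with the bonds that break. Co4-H4 runs from 1.47 Å in the first minimum to 1.49 Å at the transition state and to 1.73 Å in the second minimum. Co4-C3 reads 2.09 Å in the transition state, against 2.07 Å in the first minimum and 2.19 Å in the second minimum. The bond that forms comes next. C3-H4 passes from 1.63 Å at the saddle to 1.17 Å in the second minimum. The old alkene bond tells its part. C6-C3 is 1.39 Å in the first minimum, 1.41 Å at the transition state and 1.50 Å in the second minimum. Around the metal, the remaining contacts read as follows. At the transition state Co4-C6 is 2.06 Å, in the second minimum 1.97 Å. At the saddle point the angle C6-Co4-H4 comes to 84°. At the saddle point Co4-C1 is 1.77 Å; it is 1.80 Å in the first minimum and 1.75 Å in the second minimum. At the end H4 and C3 are held by Co4 in an agostic contact, which the drawing does not show.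

Now the energies. The measure is gas-phase electronic energy, from the starting minimum. The path runs over a saddle point 10.2 kcal/mol above the start. The barrier rests on a single initial conformer. End minus start is -0.8 kcal/mol, too little to call one the lower. Zero-point energy is left out of the electronic energies, and a hydrogen moves in this step. No other reactive group of the molecule was tried. The remaining steps of the cycle were left out. The calculation did not choose which carbon ends on cobalt; the drawing set it.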